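The structure is `c1c(nccc1)-c1ccc(C([N:6]([C@H:1]2[CH2:3][CH2:4][CH2:7][O:2][CH2:5]2)CC(Nc2cc(F)cc(F)c2)=O)=O)cc1`.

At one end lies a phenyl ring with fluorine on both positions meta to the anilide nitrogen, and that nitrogen leads through a carbonyl and a methylene group to N6. N6 is a tertiary amide nitrogen that also carries a benzoyl group, whose para position bears a pyridine ring joined through the carbon next to the pyridine nitrogen. The third bond of N6 goes to C1 of a saturated ring, closed through C1-C5, C5-O2, O2-C7, C7-C4, C4-C3 and C3-C1, and this ring is the moving part. What happens here is a tetrahydropyran ring leaving its chair. The chair is the one in which N6 on C1 is axial. The source of structures and energies is the neural network potential OrbMol v2.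

The forecaster began from the unsubstituted oxygen ring, reasoning that the oxygen shortened a pair of ring bonds and removed some hydrogen contacts, which left the torsional cost a little lower than in the all-carbon ring. It judged that this start was not the relaxed chair, as N6 sat axial on C1 and faced O2, which carried no hydrogen, and the single axial hydrogen on C4. That strain looked real but limited, and the flat amide could turn its face to ease the contact with C4. As the ring flattened through the half-chair, the contact was expected to relax, placing the barrier somewhat below the parent value. The twist-boat seemed to put N6 in a roughly isoclinal position that released most of the remaining crowding, so the end point was also placed below the parent value. The aryl arms were taken as passive followers adding small noise, although the partial loss of weak contacts between side-chain carbonyls and ring hydrogens was thought to offset a little of the relief.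

From the chair the ring passes to a twist-boat. The scale is gas-phase electronic energy, from the first minimum. The path between them crosses a saddle point 7.8 kcal/mol above the start. The path was followed from a single starting conformer. On the barrier the forecaster offered 9.5 kcal/mol, which is 1.7 kcal/mol too high. Counted from the start, the final form is 2.0 kcal/mol higher. The guess for end minus start, 4.5 kcal/mol, was 2.5 kcal/mol too high. From the twist-boat, the ring faces 5.8 kcal/mol for the reverse step. The ring's puckering amplitude is 0.53 Å in the chair, 0.57 Å at the top of the barrier and 0.79 Å in the twist-boat. The potential was built to copy ωB97M-V/def2-TZVPD. Whether this chair is the lower of the two was not computed. Other ways out of this chair, and the other chair, were not computed.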